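`[H]/N=[CH:5]\[CH3:7].C[C:2](C)=[CH2:4]`

The bonds to make are C2-H5 and C4-H7, and the bonds to break are C5-H5 and C7-H7, in this reaction as drawn: `[H]/N=[CH:5]\[CH3:7].C[C:2](C)=[CH2:4]>>N=[C:5]=[CH2:7].C[CH:2](C)[CH3:4]`. Its class: steps of two public data sets, computed anew, in which bonds between the same elements form, break and change their order in the same pattern.

Two small molecules stand on the left. One is ethanimine, `[H]/N=[CH:5]\[CH3:7]`, with a carbon-nitrogen double bond and a hydrogen on the nitrogen. Its imine carbon C5 carries H5 and the methyl carbon C7, and H7 is one of the three hydrogens on C7. The other is isobutene, `C[C:2](C)=[CH2:4]`, in which C2 carries two methyl groups and is double-bonded to C4, a methylene end. Neither molecule carries a charge, and neither has a ring.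

This is a handover of two hydrogens from one molecule to the other. The imine gives up H5 from C5 and H7 from the neighbouring C7. The alkene takes the former H5 on C2 and the former H7 on C4. In the same step C7-C5 rises to a double bond and C2-C4 drops to a single bond. At the saddle point the reacting atoms form a ring of six atoms, which runs C5, H5, C2, C4, H7, C7 and back to C5. The two carbon skeletons stay apart: no bond between heavy atoms forms or breaks between the two molecules.

On the right, `[CH2:7]=[C:5]=N` is a ketenimine: C5 bears no hydrogen and has double bonds to nitrogen and to C7, and the nitrogen keeps its hydrogen. Beside it, `C[CH:2](C)[CH3:4]` is isobutane, with H5 new on C2 and H7 new on C4, now a methyl carbon.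

Counted from the separated molecules: electronic energies, gas phase, geometries from B3LYP-D3(BJ)/def2-SVP throughout. This step's barrier reads 59.8 kcal/mol at B3LYP/def2-SVP and 54.4 kcal/mol at B3LYP-D3(BJ)/def2-SVP, a move by -5.4 kcal/mol. Eight of ten of the 71 steps of its class computed alike show a move between -6.9 kcal/mol and -4.7 kcal/mol, with a median of -5.7 kcal/mol: this step lies inside that span. A next step of this class computed alike: its barrier at B3LYP/def2-SVP plus the class's median, give or take 1.2 kcal/mol, is what to expect at B3LYP-D3(BJ)/def2-SVP: it held in eight of ten or more of these steps. This step's own sum, 54.1 kcal/mol, misses its barrier at B3LYP-D3(BJ)/def2-SVP by 0.3 kcal/mol: within the allowance; taken as it is, the barrier at B3LYP/def2-SVP misses that at B3LYP-D3(BJ)/def2-SVP by 5.4 kcal/mol; this step is one of the 71 steps counted.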